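What reacts in this molecule, what sits beside the reacting atoms, and which bonds change between which atoms?

Let us take it from the drawing, with the reactant on the left and the product on the right: `CC(=O)c1ccc(-c2cn[c:5]([N:2]=[N+:3]=[N-:1])[n:4]c2)cc1>>CC(=O)c1ccc(-c2cn[c:5]3[n:2][n:3][n:1][n:4]3c2)cc1`.

As drawn, from left to right, this step is an azide-tetrazole ring closure.

Start with the neighbours of the reacting atoms. In the reactant, C5 is a carbon of a pyrimidine ring, and it stands between two ring nitrogens: N4 on one side and an unlabelled nitrogen on the other. C5 carries the azide group through N2, and the chain runs from N2 through N3 to the terminal atom N1. As drawn, N3 bears a formal positive charge and N1 a formal negative one. On the ring carbon opposite C5 sits a benzene ring, and the position opposite that link on the benzene ring carries an acetyl group.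

Now read the product. N4-N1 is the new bond, joining the ring nitrogen to the terminal nitrogen of the azide group. A five-membered ring of C5, N2, N3, N1 and N4 closes, with four nitrogens and one carbon in it, and it shares C5 and N4 with the six-membered ring. C5-N2 gains double-bond character. The product is drawn with no formal charges.

The barriers told here are electronic energies, all at B3LYP-D3(BJ)/def2-SVP; every barrier is taken from the reactant at its lowest located minimum; no structure was relaxed in a solvent model: each such model acts on the gas-phase geometries as they are.

For this step a barrier of 25.0 kcal/mol in the gas phase stands beside one of 24.0 kcal/mol in a conductor-like polarizable continuum model of toluene: a change of -1.0 kcal/mol.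

Taking the 414 counted steps of the class together, the same change of medium shifts the barrier by -0.6 kcal/mol in the median, and by -0.9 kcal/mol to -0.2 kcal/mol in eight of ten; this step is one of the counted; it lies below that span.

Where a further step of this class comes in, the class's rule gives that step's barrier in the conductor-like model of toluene as the one in the gas phase less 0.6 kcal/mol, the margin being 0.4 kcal/mol (so far does the span reach from its median); the margin speaks of the shift alone and leaves open whether the continuum model is right; with 0.4 kcal/mol of margin on 0.6 kcal/mol, eight cases of ten share the sign of the shift, while its size runs from -0.9 kcal/mol to -0.2 kcal/mol.

Carried out on this step, the rule gives 25.0 kcal/mol less 0.6 kcal/mol, that is 24.4 kcal/mol; computed in the conductor-like model of toluene, the barrier is 24.0 kcal/mol, and that leaves 0.4 kcal/mol, inside the margin; with nothing taken off the gap would be 1.0 kcal/mol; a step past the span's end nearer the median may still be inside the margin, which goes by the longer side.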